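`C[CH:6]=[C:3]=O.COc1ccccc1[CH:2]=[O:5]>>COc1ccccc1[C@@H:2]1[C@@H:6](C)[C:3](=O)[O:5]1`

`C[CH:6]=[C:3]=O.Fc1cc(F)cc([CH:2]=[O:5])c1>>C[C@H:6]1[C:3](=O)[O:5][C@@H:2]1c1cc(F)cc(F)c1`

The two reactions shown share their class: either one, taken from left to right as drawn, is a [2+2] cycloaddition of a ketene with a carbonyl compound to a beta-lactone.

The 2-methoxyphenyl member and the 3,5-difluorophenyl member differ at a single place, the group on C2. In each member the left-hand side holds two molecules: the ketene, whose C6 carries a methyl group and is double-bonded to C3, and an aldehyde with its carbonyl carbon C2 and its carbonyl oxygen O5. The right-hand side holds one molecule, the beta-lactone, built around a four-membered ring of three carbons and one oxygen. Two bonds form in both members, C6-C2 and C3-O5. C6-C3 drops to a single bond, and C2-O5 drops to a single bond. In the 2-methoxyphenyl member the group on C2 is a benzene ring with a methoxy group on the ring carbon next to the one joined to C2. In the 3,5-difluorophenyl member it is a benzene ring with fluorine atoms on the two ring carbons that each stand two bonds from the one joined to C2. On each side of both reactions that benzene ring stands directly on C2, an atom whose bonds change. The methoxy group and the fluorine atoms stand further off, on the benzene ring.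

Right-hand side less left-hand side, taken between the separate, relaxed molecules of the two sides: that is either member's reaction energy; reaction energies are ranked with their signs, the more negative being the lower, and not ranked at 1.0 kcal/mol or less apart; the four numbers rest on the structures optimised at B3LYP-D3(BJ)/def2-SVP, on which the harmonic frequencies are computed at the same level; only the kind of energy changes; level and medium stay B3LYP-D3(BJ)/def2-SVP and the gas phase; the conditions behind a free energy are an ideal gas at 1 atm for each molecule, and 298.15 K; both reactions join two molecules into one; the entropy lost with the free motion of two molecules enters only the free energy, with a plus sign.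

The 2-methoxyphenyl member has a reaction energy of -31.7 kcal/mol in electronic energy, the 3,5-difluorophenyl member one of -30.4 kcal/mol: the 2-methoxyphenyl member is lower in reaction energy by 1.3 kcal/mol.

For the reaction energy in free energy the calculation returns -14.2 kcal/mol for the 2-methoxyphenyl member and -13.3 kcal/mol for the 3,5-difluorophenyl member; the two differ by 0.9 kcal/mol: too close to call.

On paper, the 3,5-difluorophenyl member's reaction forwards and the 2-methoxyphenyl member's backwards add up to an exchange, whose energy is the 3,5-difluorophenyl member's reaction energy less the 2-methoxyphenyl member's.

The step from electronic energy to free energy changes the reaction energy of the 2-methoxyphenyl member by +17.5 kcal/mol and that of the 3,5-difluorophenyl member by +17.1 kcal/mol; the difference reads +1.3 kcal/mol in electronic energy and +0.9 kcal/mol in free energy and so changes by 0.4 kcal/mol.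

For 461 pairs from 357 reactions of the class, one reaction energy shifts by 18.1 kcal/mol and a pair's difference by 0.3 kcal/mol (median sizes); in eight pairs out of ten the difference changes by 0.7 kcal/mol at most; a lower member is named in electronic energy in 393 pairs; in free energy that member stays lower in 378, gives way in none, and the call is too close in 15; this pair was itself counted.

Looking ahead to the next pair of this class, take the difference as it stands in electronic energy and use that value in free energy: eight pairs out of ten stay within 0.7 kcal/mol; the lower member stays the lower in 378 of 393 pairs that can be ranked; one reaction energy alone shifts by 18.1 kcal/mol in the median, at least double the 0.3 kcal/mol of a difference; what is measured is the change of the kind of energy, not the error of the harmonic treatment.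

For this pair the rule is off by 0.4 kcal/mol, a miss within the 0.7 kcal/mol that covers eight pairs in ten; and a ranking is possible in electronic energy (the 2-methoxyphenyl member lower) but not in free energy.

How often such an estimate holds was counted on some computed cases of the class; for further cases it may hold less often.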